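How high is the barrier of this step, and how far does that number differ from one level of theory to the next?

Begin with the drawing: `CS[C:6](=[S:5])[O:2][c:9]1ccccc1C(F)(F)F>>CS[C:6]([S:5][c:9]1ccccc1C(F)(F)F)=[O:2]`. On the left, C6 carries a sulfur with a methyl group, a double bond to S5 and a single bond to O2, and O2 carries the ring carbon C9. The ring atom next to C9 bears the trifluoromethyl group. On the right, C9 sits on S5 and O2 is doubly bound to C6, while the sulfur with the methyl group stays on C6. Comparing the two sides, C9-S5 forms and C9-O2 breaks; O2-C6 rises to a double bond and C6-S5 drops to a single bond. As drawn, from left to right, this step is a 1,3 shift of an aryl group from oxygen to sulfur in O-aryl thiono compounds.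

The saddle point and the minima on both sides of it were optimised at B3LYP-D3(BJ)/def2-SVP, and each further level in this answer is a single point on those geometries. That leaves three questions open. How high is the saddle point above the reactant at each level? How large is the shift against the geometry's own level? And what does each level give for the reaction energy?

Unless the sentence names something else, read every energy as electronic energy at B3LYP-D3(BJ)/def2-SVP in the gas phase and every barrier as measured from the reactant at its lowest located minimum. The step then has a barrier of 40.2 kcal/mol above the reactant at its lowest located minimum, in electronic energy at B3LYP-D3(BJ)/def2-SVP in the gas phase. From reactant to product, the calculation finds a reaction energy of -10.9 kcal/mol between the reactant and the product, each at its lowest located minimum, in electronic energy at B3LYP-D3(BJ)/def2-SVP in the gas phase.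

Two of the other levels share a functional and differ in basis set, so take them one after the other. With the first basis set, the step has a barrier of 44.8 kcal/mol above the reactant at its lowest located minimum, in electronic energy at M06-2X/6-31G(d)//B3LYP-D3(BJ)/def2-SVP in the gas phase. The same single points yield a reaction energy of -9.4 kcal/mol between the reactant and the product, each at its lowest located minimum, in electronic energy at M06-2X/6-31G(d)//B3LYP-D3(BJ)/def2-SVP in the gas phase. As for the shift, in electronic energy in the gas phase, the change from B3LYP-D3(BJ)/def2-SVP to M06-2X/6-31G(d)//B3LYP-D3(BJ)/def2-SVP raises the barrier, counted from the reactant at its lowest located minimum, by 4.6 kcal/mol.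

With the second basis set, the step carries a barrier of 42.8 kcal/mol above the reactant at its lowest located minimum, in electronic energy at M06-2X/6-311+G(d,p)//B3LYP-D3(BJ)/def2-SVP in the gas phase. The two ends of the path are now separated by a reaction energy of -12.0 kcal/mol between the reactant and the product, each at its lowest located minimum, in electronic energy at M06-2X/6-311+G(d,p)//B3LYP-D3(BJ)/def2-SVP in the gas phase. In electronic energy in the gas phase, the change from B3LYP-D3(BJ)/def2-SVP to M06-2X/6-311+G(d,p)//B3LYP-D3(BJ)/def2-SVP raises the barrier, counted from the reactant at its lowest located minimum, by 2.6 kcal/mol.

Next come two levels that differ in functional and in basis set. The first of this pair gives a barrier of 44.1 kcal/mol above the reactant at its lowest located minimum, in electronic energy at ωB97X-D/def2-SVP//B3LYP-D3(BJ)/def2-SVP in the gas phase. Beside it stands a reaction energy of -10.9 kcal/mol between the reactant and the product, each at its lowest located minimum, in electronic energy at ωB97X-D/def2-SVP//B3LYP-D3(BJ)/def2-SVP in the gas phase. In electronic energy in the gas phase, the change from B3LYP-D3(BJ)/def2-SVP to ωB97X-D/def2-SVP//B3LYP-D3(BJ)/def2-SVP raises the barrier, counted from the reactant at its lowest located minimum, by 3.9 kcal/mol.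

The second of the pair gives a barrier of 40.9 kcal/mol above the reactant at its lowest located minimum, in electronic energy at ωB97M-V/def2-TZVP//B3LYP-D3(BJ)/def2-SVP in the gas phase. For the whole step, the computed figure is a reaction energy of -13.4 kcal/mol between the reactant and the product, each at its lowest located minimum, in electronic energy at ωB97M-V/def2-TZVP//B3LYP-D3(BJ)/def2-SVP in the gas phase. Here, in electronic energy in the gas phase, the change from B3LYP-D3(BJ)/def2-SVP to ωB97M-V/def2-TZVP//B3LYP-D3(BJ)/def2-SVP moves the barrier, counted from the reactant at its lowest located minimum, by 0.7 kcal/mol: the two values count as about the same.

One level remains. The step there has a barrier of 38.2 kcal/mol above the reactant at its lowest located minimum, in electronic energy at PBE0-D3(BJ)/def2-TZVP//B3LYP-D3(BJ)/def2-SVP in the gas phase. Its last pair of ends comes out with a reaction energy of -14.0 kcal/mol between the reactant and the product, each at its lowest located minimum, in electronic energy at PBE0-D3(BJ)/def2-TZVP//B3LYP-D3(BJ)/def2-SVP in the gas phase. In electronic energy in the gas phase, the change from B3LYP-D3(BJ)/def2-SVP to PBE0-D3(BJ)/def2-TZVP//B3LYP-D3(BJ)/def2-SVP lowers the barrier, counted from the reactant at its lowest located minimum, by 2.0 kcal/mol.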